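The forecaster reasoned that the step would be costly from the moment the two structures were set side by side. The reactant `[cH:2]1[cH:1][cH:8][n:7][n:5][cH:3]1` is a six-membered ring with two adjacent nitrogen atoms, N7 and N5, and four carbon atoms that each bear one hydrogen. The product `[N:7]#[N+:5][CH-:3][CH:2]1[CH:8]=[CH:1]1` holds a three-membered carbon ring made of C2, C8 and C1, and it carries on C2 an exocyclic carbon, C3, to which the two nitrogen atoms are attached in a chain. In labelled form the change is `[n:7]1[n:5][cH:3][cH:2][cH:1][cH:8]1>>[N:7]#[N+:5][CH-:3][CH:2]1[CH:8]=[CH:1]1`. As drawn, C8-C2 forms and C8-N7 breaks, so C8 passes from nitrogen to carbon and the small ring closes while the large one opens.

The forecaster argued that the reactant would give up the stabilization of its delocalized six-membered ring. It reasoned that the product would be a poor return for this, since a three-membered ring with a double bond and a charge-separated nitrogen terminus were both thought to be expensive. The forecaster judged that nothing on the ring would help, since every carbon carries only hydrogen. It thought that the lone pairs on N5 and N7 would give no aid to a carbon leaving nitrogen. The forecaster concluded that the barrier should lie above the values usual for pericyclic steps. From the expected cost of the product the forecaster inferred that the transition state would look like the product. The new bond was expected to be substantially made there, and the old bond was expected to be substantially stretched. For the distances the forecaster pictured the forming contact still long for a carbon-carbon bond, and it guessed that the breaking contact would be slightly longer again.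

The geometry comes next. At the saddle point the reacting atoms form a ring of five atoms, and the calculation gives 1.58 Å for C8-C2 and 1.88 Å for C8-N7 at the transition state. For reference, the calculation places C8-C2 measuring 1.50 Å at the product end of the path, and it places C8-N7 measuring 1.33 Å at the reactant end of the path. How far each bond has gone is a matter of bond orders; the bond orders are of Wiberg's kind, in the IAO basis and the charges are IAO charges, at B3LYP-D3(BJ)/def2-SVP. The calculation finds C8-C2 with a bond order of 0.85 at the transition state and C8-N7 with a bond order of 0.50. Expressed as progress, C8-C2 has covered 89% of the way to its product bond order, while C8-N7 has covered 67% of the way to its product bond order. On average, the two forming and breaking bonds have made 78% of their change in bond order on average. The bonds around the two main events respond as well: the calculation gives N7-N5 with a bond order of 1.84 and C1-C8 with a bond order of 1.49. The two bonds from C2 to its old ring neighbours appear as C3-C2 with a bond order of 1.04 and C1-C2 with a bond order of 1.04. As for the sequence, along the path C8-C2 changes before C8-N7, and the path runs in one stage. The charges on the migrating carbon are given as -0.02 e on C8 at the reactant end of the path and -0.08 e on C8 at the transition state.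

With the geometry settled, the question is how high the saddle point lies. On the convention of the energies: what follows is electronic energy at ωB97M-V/def2-TZVP on geometries from B3LYP-D3(BJ)/def2-SVP in the gas phase wherever nothing else is named, with each barrier counted from the minimum at the reactant end of the path. The calculation gives a barrier of 101.2 kcal/mol in electronic energy above the minimum at the reactant end of the path at ωB97M-V/def2-TZVP//B3LYP-D3(BJ)/def2-SVP in the gas phase. For the whole step it gives a reaction energy of 74.7 kcal/mol in electronic energy between the minima at the two ends of the path at ωB97M-V/def2-TZVP//B3LYP-D3(BJ)/def2-SVP in the gas phase.

The guesses can now be taken one at a time. On the height of the climb, the blind forecast of 80.0 kcal/mol for the barrier in electronic energy above the minimum at the reactant end of the path at ωB97M-V/def2-TZVP//B3LYP-D3(BJ)/def2-SVP in the gas phase came out 21.2 kcal/mol too low. On the character of the saddle point, the blind forecast that the transition state would be late holds: this is a late transition state. On the forming contact, the blind forecast of 1.95 Å for C8-C2 at the transition state came out 0.37 Å too long. On the breaking contact, the forecast of 2.05 Å for C8-N7 came out 0.17 Å too long.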